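How high a barrier stands between a tertiary amine nitrogen and the methyl carbon of chloromethane?

I write the step down: `c1c(F)ccc(c1)[C@H]1[C@H]2[C@H](C[N:6](C2)CCCNC(=O)Nc2cccc(c2)C(C)=O)C1.[CH3:8][Cl:9]>>CC(=O)c1cccc(NC(=O)NCCC[N@@+:6]2([CH3:8])C[C@@H]3C[C@@H](c4ccc(F)cc4)[C@@H]3C2)c1.[Cl-:9]`.

The drawing shows a displacement of halide from an alkyl halide by a tertiary amine.

I list the changes. Two bonds are involved. N6-C8 forms. C8-Cl9 breaks.

Now the neighbours. C8 carries three hydrogens and Cl9, and nothing else. N6 carries three carbons in the reactant. Two are ring methylene carbons. The third opens a chain of three methylene carbons, and that chain reaches a urea nitrogen. The urea's other nitrogen bears an acetylphenyl ring. I look at the rings too. The substrate has a five-membered ring fused to a four-membered ring, and the four-membered ring bears a fluorophenyl group. In the product N6 carries four carbons and a positive formal charge, and Cl9 stands alone as chloride.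

I fix one reference before anything else. The calculation finds a C8-Cl9 separation of 1.78 Å at the path's reactant end.

What do the two bonds look like at the transition state? I read N6-C8 at 1.94 Å and C8-Cl9 at 2.34 Å at the transition state. For comparison, the new bond has N6-C8 measuring 1.50 Å at the end of the path.

Do the three reacting atoms line up? The computed structure shows N6-C8-Cl9 at 180° in the transition state.

How much bonding do the two contacts carry? I note that GFN2-xTB gave charges and Wiberg bond orders. I find an N6-C8 bond order of 0.44 at the transition state and a C8-Cl9 bond order of 0.48.

Which partner gives electrons? On charge, the substrate has given up charge at the transition state, and the chloromethane has taken up charge at the saddle point.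

That leaves my opening question, and I turn to energy.

The neural network potential OrbMol v2 yielded both energies and geometries.

From here on, energies are gas-phase free energy (298 K, 1 atm, low modes treated after Grimme), counted from the complex of the two partners, if nothing else is said.

For this step I get a barrier of 33.2 kcal/mol. The path started from a single starting conformer. The potential mimics ωB97M-V/def2-TZVPD.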